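The first reaction is `C=[C:8](/[N:6]=[N:4]/N)[CH:2](C)[NH2:13]>>[H]/[N:13]=[CH:2]\C.C=[C:8]=[N:6][NH:4]N`; the second reaction is `O=[CH:3][C:12](O)(O)[CH2:1][OH:11]>>O[C:12](O)=[CH2:1].O=[CH:3][OH:11]`. Neither drawing carries a formal charge and neither starting molecule holds a ring, so each scheme is a reorganisation of bonds along an open chain.

The first reaction begins with an open chain of four carbon atoms and four nitrogen atoms. Carbon C8 stands at the centre of the drawing: it bears a methylene end through a carbon-carbon double bond, it bears N6, and it is tied to C2. N6 is double-bonded to N4, and N4 carries a terminal amino group, which makes a chain of three nitrogen atoms. C2 bears a methyl group, one hydrogen and the amino nitrogen N13, and H13 is one of the hydrogens on N13. Six bonds change, and they run around one loop: the reacting atoms H13, N13, C2, C8, N6 and N4 form a ring of six atoms at the transition state. H13 passes across that ring: N13-H13 breaks and N4-H13 forms. C2-C8 breaks, which cuts the chain. Along the remaining links, C2-N13 rises to a double bond, C8-N6 rises to a double bond and N6-N4 drops to a single bond. On the product side, C2 and N13 stand in a carbon-nitrogen double bond, with the methyl group still on C2 and one hydrogen left on N13. C8 sits between two double bonds, one to the methylene carbon and one to N6. N6 is joined by a single bond to N4, which holds the former H13 and the terminal amino group. Both the carbon-nitrogen double bond and the pair of adjacent double bonds at C8 are new.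

All barriers here stand at ωB97M-V/def2-TZVP on geometries from B3LYP-D3(BJ)/def2-SVP in the gas phase; each barrier is counted from the minimum at the reactant end of the path. A frequency calculation at B3LYP-D3(BJ)/def2-SVP gives the zero-point and thermal terms; the temperature is 298.15 K. The first reaction's barrier in kcal/mol: electronic energy 63.3; with zero-point energy 58.5; enthalpy 58.6; free energy (harmonic, 1 atm) 58.4; free energy (low modes after Grimme, 1 M) 58.4.

The second reaction begins with a chain of three carbon atoms bearing four oxygen atoms. At one end, C3 is an aldehyde carbon. The middle carbon, C12, bears two hydroxyl groups. At the other end, C1 is a methylene carbon carrying the hydroxyl oxygen O11. The reacting atoms C3, C12, C1 and O11 form a ring of four atoms at the transition state. Around that ring, C12-C3 breaks, C1-O11 breaks, C3-O11 forms, and C12-C1 rises to a double bond. The hydroxyl group at O11 passes from C1 to C3 with its hydrogen still attached. The two hydroxyl groups on C12 stay where they are, and so do the hydrogens on C1 and the aldehyde hydrogen on C3. On the product side, C12 holds its two hydroxyl groups at one end of a carbon-carbon double bond to C1, and C3 carries its original doubly bonded oxygen along with O11, which makes an acid group.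

For the second reaction, in kcal/mol: 64.2 in electronic energy, 62.4 with zero-point energy, 61.8 as an enthalpy, 63.2 as a free energy (harmonic, 1 atm), 63.1 as a free energy (low modes after Grimme, 1 M).

Read side by side from the drawings, in the first reaction a hydrogen is among the atoms whose bonds form or break, in the second reaction none is; both start from one molecule and end as more than one; the two are paired because their electronic barriers lie within 5.0 kcal/mol, their heavy atoms within three, they share no molecule and are not of one class.

Each drawing shows one carbon-carbon bond breaking, and each shows a group passing along a ring of reacting atoms: a hydrogen in the first reaction, a hydroxyl group in the second. The rings of reacting atoms hold six atoms in the first reaction and four in the second. The elements at the changing bonds differ as well: carbon, nitrogen and hydrogen in the first drawing, carbon and oxygen in the second. The groups left untouched differ too, among them a methyl group and a terminal amino group in the first reaction and two hydroxyl groups in the second.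

A move of the standard state from 1 atm to 1 M changes neither free-energy barrier: one species goes in and one saddle point comes out in each reaction. The low modes' treatment after Grimme moves the first reaction's barrier by about -0.1 and the second's by about -0.1 kcal/mol in the last step, apart from the standard state.

In electronic energy the two barriers lie within 1.0 kcal/mol of each other; in free energy (low modes after Grimme, 1 M) the second reaction's is the higher by 4.7 kcal/mol. Zero-point energy changes the first reaction's barrier less the second's by -3.0, the step to enthalpy by +0.7, the step to free energy by -1.6 and the last step by +0.1 kcal/mol: -3.8 kcal/mol in all, from -0.9 kcal/mol in electronic energy to -4.7 kcal/mol in free energy (low modes after Grimme, 1 M); a plus raises the first reaction's barrier against the second's. Of the four steps zero-point energy moves the gap most; in 81 of every 100 pairs of this kind (a hydrogen at the changing bonds in one reaction alone; both from one molecule to more than one) chosen as this one is, computed alike, in which one step leads at all, the same step leads; what zero-point energy gives, the step to enthalpy takes back in part. Adding zero-point energy moves the first reaction's barrier by -4.8 and the second reaction's by -1.8 kcal/mol: the first reaction's step is the lower.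

N13-H13 sits in the amino group on C2, at the other end of the drawn chain from N4.

Counted off the drawings, the first reaction has ten bonds to hydrogen at its start and the second six. The first reaction has ten modes above 2,500 cm-1 in the reactant and nine at the saddle point; the second has six and six; in both the first count equals the number of bonds to hydrogen atoms; N13-H13, the one bond to hydrogen that breaks in the first reaction, stands beside one such mode that is missing at its saddle point; the second reaction has no bond to hydrogen that breaks and keeps every such mode. Of the two zero-point steps the modes above 2,500 cm-1 give -5.4 in the first reaction and 0.0 kcal/mol in the second, the lower in the first reaction; all other modes together give +0.6 in the first and -1.8 kcal/mol in the second. In this pair, as in 82 of 100 of its kind, the lower zero-point step is that of the reaction with a hydrogen among the atoms whose bonds form or break; here every pair of the kind is counted, whichever step leads, and only the two zero-point steps are compared. The modes above 2,500 cm-1 are the stretches of the bonds to hydrogen; in the first reaction the hydrogen whose bond breaks has no such stretch at the saddle point, and that stretch's zero-point energy comes off the barrier; the modes above 2,500 cm-1 put 5.4 kcal/mol between the two zero-point steps, and all other modes together close 2.4 kcal/mol of that gap again.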